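The forecaster thought of this step as a retro-cycloaddition, with the azo bridge leaving as dinitrogen. Let us put the molecule on the board with its labels: `C[C@@]1(CO)C[C@:4]2(C)[N:2]=[CH:8][C@H:7]1[N:5]=[N:1]2`. C4 and C7 are the two bridgeheads, and three bridges run between them. One is the azo unit, N1 double-bonded to N5. One is the imine unit, N2 double-bonded to C8. The third is a methylene group joined to the quaternary carbon that bears a methyl group and the hydroxymethyl group. C4 carries a methyl group and is bonded to N2. C7 carries a hydrogen and is bonded to C8.

On the product side we write `C[C:4]1=[N:2][CH:8]=[CH:7][C@](C)(CO)C1` and `[N:5]#[N:1]`. C4-N1 and N5-C7 break. C4-N2 rises to a double bond, C7-C8 rises to a double bond, C8-N2 drops to a single bond, and N1-N5 becomes the triple bond of dinitrogen.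

What should the two breaking bonds do on the way up? The forecaster reasoned that electron deficiency developing at C4 would spread over the carbon-nitrogen unit. It expected weaker help at C7, of an allylic kind. The forecaster concluded that C4-N1 would be the more advanced of the two and that N5-C7 would trail it. The rigid frame should keep both bonds partly engaged at the saddle point.

The height of the barrier was a matter of balance. The forecaster reasoned that the stability of dinitrogen would pull the step forward, and that two single bonds would have to loosen before that gain arrived. It expected the conjugation of the forming product and the substituted carbons to ease the climb. The forecaster judged that the transition state would be central.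

Now we leave the forecast and turn to the calculation. How high is the climb over this saddle point? Before any energy goes on the board, we fix what it means: barriers are counted from the minimum at the reactant end of the path; unless something else is named they are given in electronic energy, in the gas phase, at ωB97M-V/def2-TZVP//B3LYP-D3(BJ)/def2-SVP. The calculation gives a barrier of 8.9 kcal/mol in electronic energy above the minimum at the reactant end of the path at ωB97M-V/def2-TZVP//B3LYP-D3(BJ)/def2-SVP in the gas phase. The blind forecast of 33.0 kcal/mol for the barrier in electronic energy above the minimum at the reactant end of the path at ωB97M-V/def2-TZVP//B3LYP-D3(BJ)/def2-SVP in the gas phase came out 24.1 kcal/mol too high. Seen across the whole step, we have a reaction energy of -40.0 kcal/mol in electronic energy between the minima at the two ends of the path at ωB97M-V/def2-TZVP//B3LYP-D3(BJ)/def2-SVP in the gas phase.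

Next we take the two breaking bonds one at a time, beginning at the methyl-bearing bridgehead. The optimised structures have C4-N1 measuring 1.52 Å at the reactant end of the path and C4-N1 measuring 1.81 Å at the transition state. The forecast of 2.25 Å for C4-N1 came out 0.44 Å too long. At the other bridgehead, the one carrying the hydrogen, we find N5-C7 measuring 1.51 Å at the reactant end of the path and N5-C7 measuring 1.82 Å at the transition state. The forecast of 2.05 Å for N5-C7 came out 0.23 Å too long.

What do the bonds themselves carry at this point? By bond order is meant the Wiberg bond order in the IAO basis, by charge the IAO charge, at B3LYP-D3(BJ)/def2-SVP. The two breaking bonds show a bond order of 0.57 for C4-N1 at the transition state and a bond order of 0.59 for N5-C7. Going round the ring that stays behind, we write down a bond order of 1.24 for C4-N2, a bond order of 1.23 for C7-C8 and a bond order of 1.57 for C8-N2. The nitrogen pair on its way out has a bond order of 2.32 for N1-N5.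

How does the motion at the saddle point divide between the two breaking bonds? The transition state has a single imaginary frequency of 487i cm-1. Of the stretching of the two breaking bonds in the imaginary mode, C4-N1 makes up 48%, and of the stretching of the two breaking bonds in the imaginary mode, N5-C7 makes up 52%. Following the whole path on the board, the path runs in one stage, and along the path C4-N1 and N5-C7 change together. How far along are the two bonds at the top? The two breaking bonds have made 37% of their change in bond order on average at the transition state. As for the look of the transition state, the blind forecast that the transition state would be central does not hold: this is an early transition state.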